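`C[N+:1](=[CH2:2])[C-:7](C#N)[C:5](C1OCCO1)=[O:9]`

A methyl group on N1, a cyano group on C7 and a dioxolane ring on C5 stand next to the reacting atoms of `C[N+:1](=[CH2:2])[C-:7](C#N)[C:5](C1OCCO1)=[O:9]>>C[N:1]1[CH2:2][O:9][C:5](C2OCCO2)=[C:7]1C#N`.

The step drawn here, read from left to right, is a ring closure of an acyl azomethine ylide to a 4-oxazoline.

Where do the formal charges stand in the reactant? N1 bears the positive charge and is joined by a double bond to the methylene end C2. C7 bears the negative charge and is joined by single bonds to N1 and to the carbonyl carbon C5, which holds O9 by a double bond. The product carries no formal charge.

Which bond forms? C2-O9 is the one new bond, and it closes a five-membered ring of N1, C2, O9, C5 and C7.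

Which drawn bonds change their order? N1-C2 drops to a single bond, C5-O9 drops to a single bond, and C7-C5 rises to a double bond.

What does C2 become? In the product it is a methylene between N1 and O9.

A barrier is counted from the reactant at its lowest located minimum; a solvent model enters by single points alone, on the geometries optimised in the gas phase; barriers are told in electronic energy, at B3LYP-D3(BJ)/def2-SVP.

The barrier of this step is 10.3 kcal/mol in the gas phase, 10.6 kcal/mol in a conductor-like polarizable continuum model of toluene: a change of +0.3 kcal/mol.

Looking at all 43 counted steps of this class, the shifts centre on a median of +0.6 kcal/mol, with eight of ten inside +0.2 kcal/mol to +1.0 kcal/mol; this step belongs to those counted and lies within that span.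

When a further step of the class is taken up, the barrier in the gas phase plus 0.6 kcal/mol serves as the estimate of the one in the conductor-like model of toluene, the margin being 0.4 kcal/mol, the farthest that the span runs from its median; the margin is on the shift alone, not on how true the continuum model is; at 0.4 kcal/mol the margin is over half of the median's 0.6 kcal/mol: the rule says which way the barrier shifts rather than how far.

Worked through for this step, 10.3 kcal/mol plus 0.6 kcal/mol equals 10.9 kcal/mol; computed in the conductor-like model of toluene, the barrier is 10.6 kcal/mol, so that 0.3 kcal/mol lies between the two, inside the margin; with nothing added the gap would be the same, 0.3 kcal/mol.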